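`C[S:7]Cc1cc(F)cc(F)c1.C[CH:9](C)[Cl:5]`

Let's stand at the board and draw what we have. On one side is a sulfur, S7, with two carbon neighbours: a methyl group and a methylene. That methylene carries a benzene ring, and the ring bears two fluorine atoms, meta to the methylene and meta to each other. On the other side is a carbon, C9, which carries two methyl groups, one hydrogen and the chlorine Cl5. Written out, the reaction is `C[S:7]Cc1cc(F)cc(F)c1.C[CH:9](C)[Cl:5]>>C[S@@+:7](Cc1cc(F)cc(F)c1)[CH:9](C)C.[Cl-:5]`. As drawn, from left to right, this step is a bimolecular alkylation of a sulfide by an alkyl halide to a sulfonium salt.

Reading across the arrow, we count two changes at the reacting atoms. S7-C9 forms, and C9-Cl5 breaks. S7 and C9 stand in different molecules on the left, and one molecule holds them both on the right. On the right S7 has three carbon neighbours and a formal positive charge, and Cl5 stands alone as chloride, with a formal negative charge. The methyl group and the methylene on S7 stay attached, and so do the two methyl groups and the hydrogen on C9. The ring and its two fluorine atoms stay out of the list of changes: neither the ring bonds nor the carbon-fluorine bonds are touched.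

To follow the path we need two conventions. Unless something else is named, an energy here is an electronic energy at B3LYP-D3(BJ)/ma-def2-SVP (with p functions on hydrogen) in a conductor-like polarizable continuum model of acetonitrile, and a barrier is counted from the complex of the two partners; the geometries were optimised in that medium too. The bond orders are of Wiberg's kind, in the IAO basis and the charges are IAO charges.

We keep our eyes on S7, C9 and Cl5: in the calculation, 3% into the stretch of the path in which the bonds change, the electronic energy at B3LYP-D3(BJ)/ma-def2-SVP (with p functions on hydrogen) in a conductor-like polarizable continuum model of acetonitrile stands at 6.6 kcal/mol above the complex of the two partners; S7-C9 is 3.11 Å long (bond order 0.02), C9-Cl5 is 2.03 Å long (0.81).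

Where along that stretch does the transition state lie? The transition state comes at 46% of the stretch of the path in which the bonds change. How high does it stand? The computed path has a barrier in electronic energy above the complex of the two partners at B3LYP-D3(BJ)/ma-def2-SVP (with p functions on hydrogen) in a conductor-like polarizable continuum model of acetonitrile that comes to 17.9 kcal/mol. Next to it, the calculation sets a barrier in electronic energy above the complex of the two partners at ωB97M-V/def2-TZVP//B3LYP-D3(BJ)/ma-def2-SVP (with p functions on hydrogen) in a conductor-like polarizable continuum model of acetonitrile that comes to 26.5 kcal/mol.

Which of the two bonds has gone further at the transition state? At the transition state, S7-C9 is less advanced than C9-Cl5. How does the transition state rate by bond order? The two forming and breaking bonds have made 48% of their change in bond order at the transition state, on average: by that measure (under 40% early, over 60% late) it is central; where it lies on the way, in per cent of the stretch, is another measure.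

We return to S7-C9 and C9-Cl5: 76% into the stretch of the path in which the bonds change, the electronic energy at B3LYP-D3(BJ)/ma-def2-SVP (with p functions on hydrogen) in a conductor-like polarizable continuum model of acetonitrile stands at 12.1 kcal/mol above the complex of the two partners; S7-C9 is 2.31 Å long (bond order 0.63), C9-Cl5 is 2.89 Å long (0.07). At 76% of that stretch the path is not yet at its end: the energy there lies 18.7 kcal/mol above the minimum at the product end of the path. The calculation finds a reaction energy in electronic energy between the minima at the two ends of the path at B3LYP-D3(BJ)/ma-def2-SVP (with p functions on hydrogen) in a conductor-like polarizable continuum model of acetonitrile that comes to -6.6 kcal/mol.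

Do S7-C9 and C9-Cl5 change together or one after the other? Along the path C9-Cl5 changes before S7-C9. And where does each reach half of its change? C9-Cl5 reaches half of its change at 36% of the stretch of the path in which the bonds change, and S7-C9 reaches half of its change at 60% of that stretch.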